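What happens to the bonds in `C[N:9]([C:4]#N)[CH2:2][N:8](C)C>>C[N:9]=[CH2:2].C[N:8](C)[C:4]#N`, and how high is the barrier of the step? As drawn, N9 bears a methyl group and C4, the carbon of a cyano group; N8 bears two methyl groups; and C2 is a methylene carbon with two hydrogens, bonded to both N9 and N8. In this step a carbon-nitrogen bond forms, two carbon-nitrogen bonds break and a carbon-nitrogen single bond becomes a double bond; the steps of its class, steps that start from one molecule, taken from a public data set and computed anew, all share this pattern of bonds between the same elements. For the class it counts which bonds change and which of them share an atom, nothing else in the molecule; no member has more than 10 non-hydrogen atoms.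

The single reactant `C[N:8](C)[CH2:2][N:9](C)[C:4]#N` is an open chain with no ring in it. Its nitrogens N8 and N9 are joined through C2, and C4 is attached to N9 alone. N8 and C4 are three bonds apart along the path through C2 and N9, and N8-C4 joins those two ends. At the saddle point the reacting atoms N9, C2, N8 and C4 form a ring of four atoms. N9-C4 breaks and C2-N8 breaks, and the one molecule becomes two. N8-C4 is the new bond, and in `C[N:8](C)[C:4]#N` N8 bears the cyano group beside its two methyl groups. C2-N9 rises to a double bond in `[CH2:2]=[N:9]C`, where N9 bears its methyl group and C2 its two hydrogens.

On geometries from B3LYP-D3(BJ)/def2-SVP throughout: electronic energies in the gas phase, with barriers from the minimum at the reactant end of the path. Between M06-2X/def2-TZVP and ωB97M-V/def2-TZVP this step's barrier moves by -1.5 kcal/mol: from 72.7 kcal/mol to 71.2 kcal/mol. The 162 steps of its class computed alike show -1.2 kcal/mol in the median for that change, eight of ten between -1.9 kcal/mol and -0.5 kcal/mol: this step lies inside that span. For a next step computed alike expect the barrier at ωB97M-V/def2-TZVP within 0.7 kcal/mol of its barrier at M06-2X/def2-TZVP plus the class's median: eight of ten or more of the counted steps lay inside. Taken as it is, this step's barrier at M06-2X/def2-TZVP misses the one at ωB97M-V/def2-TZVP by 1.5 kcal/mol; with the median added the sum reads 71.5 kcal/mol and misses by 0.3 kcal/mol: within the allowance. This step belongs to the 162 steps counted.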